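`Clc1cccc(c1)CN1[C@H](C[C:3](N)C1)C(O)=O.O=C([CH:9]=[CH2:2])OC`

The bonds we have to deal with are C3-C2 and C2-C9, and we write them on the board with their labels: `Clc1cccc(c1)CN1[C@H](C[C:3](N)C1)C(O)=O.O=C([CH:9]=[CH2:2])OC>>N[C@:3]1(C[C@H](C(O)=O)N(C1)Cc1cc(Cl)ccc1)[CH2:2][CH:9]C(OC)=O`. Reading across, C3-C2 forms, C2-C9 turns into a single bond, and we find nothing that breaks as drawn. The step is an attack of a carbon radical on an alkene bearing an acceptor group.

Now we look at what sits on the reacting atoms. C3 is the radical carbon; it bears an amino group and belongs to the ring of the substrate. That ring has five members, one of them a nitrogen, and the nitrogen carries a chlorobenzyl group, while the ring carbon next to it carries the carboxylic acid group. On the methyl acrylate, C2 is the methylene end, and C9 carries the ester group. In the product, C9 is the new radical carbon.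

We ask two questions: how close are C3 and C2 in the transition structure, and how far has C2-C9 stretched there? The alkene has C2-C9 of length 1.32 Å at the path's start. Next comes a picture with C3-C2 measuring 2.27 Å at the saddle point beside C2-C9 of length 1.36 Å at the saddle point. The remaining picture has C3-C2 at 1.56 Å at the end of the path and a C2-C9 distance of 1.48 Å at the product end of the path.

What does the climb cost, and where does the step come out? For the energies, counting starts at the two partners' complex, with gas-phase electronic energy. Both energies and geometries come from a neural network potential named OrbMol v2. The calculation shows a barrier that comes to 3.6 kcal/mol. For the step as a whole we have a reaction energy that comes to -18.0 kcal/mol between the minima at either end. A single arrangement and conformer of the partners was followed, and a lower one may exist. The potential was fitted to ωB97M-V in def2-TZVPD. Not drawn is a hydrogen bond at the start, from a hydroxyl hydrogen of the substrate to a bridging oxygen of the methyl acrylate.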